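Begin with the groups on the reacting atoms as drawn: `C[c:2]1[cH:5][cH:8]c(=O)o[cH:3]1.O=[N+]([O-])c1ccc([C:1]#[CH:6])cc1>>C[C:2]1=[CH:5][C@H:8]2C(=O)O[C@@H:3]1[C:1](c1ccc([N+](=O)[O-])cc1)=[CH:6]2`. As drawn, from left to right, this step is a Diels-Alder reaction of a 2-pyrone with an alkyne.

The pyrone, `C[c:2]1[cH:5][cH:8]c(=O)o[cH:3]1`, is a six-membered ring of five carbons and one oxygen, and it holds a lactone: the ring oxygen stands between C3 and a carbonyl carbon. C3 bears a hydrogen and has the ring oxygen on one side and C2 on the other. C8 also bears a hydrogen, with the carbonyl carbon on one side and C5 on the other. Between these two ends of the diene lie C2 and C5: C2 carries the methyl group and C5 a hydrogen. So the methyl group stands on a neighbour of C3, and C3 and C8 themselves carry hydrogen as their one substituent.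

The alkyne, `O=[N+]([O-])c1ccc([C:1]#[CH:6])cc1`, is a terminal one. C6 carries a hydrogen. C1 carries a benzene ring, and that ring has a nitro group at the position opposite its link to C1.

Two new bonds join the partners. C8-C6 forms between the ring carbon next to the carbonyl carbon and the alkyne carbon with the hydrogen. C3-C1 forms between the ring carbon next to the ring oxygen and the alkyne carbon with the aryl group. So the aryl-bearing carbon becomes bonded to the carbon that holds the ring oxygen, and the methyl-bearing C2 is bonded to that same carbon.

Inside the pyrone the bonding shifts. C5-C2 rises to a double bond, C8-C5 drops to a single bond and C2-C3 drops to a single bond. In the alkyne, C6-C1 goes from a triple to a double bond. The lactone stays whole, with both of its carbon-oxygen links to the ring oxygen in place.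

The product, `C[C:2]1=[CH:5][C@@H:8]2[CH:6]=[C:1](c3ccc([N+](=O)[O-])cc3)[C@H:3]1OC2=O`, is a bicyclic lactone. C3 and C8 are its bridgeheads, and three bridges of two atoms each link them: C2 and C5 with their double bond, C1 and C6 with theirs, and the ring oxygen with the carbonyl carbon. In the product C3 holds the ring oxygen, C2 and C1, and C8 holds the carbonyl carbon, C5 and C6, each with its hydrogen.

How far a bond has come means the share that it has made of its change in Wiberg bond order between the path's two ends; energies are electronic, at B3LYP-D3(BJ)/def2-SVP, in the gas phase, counted from the complex of the two partners. The step has a barrier of 29.5 kcal/mol and a reaction energy of -26.9 kcal/mol. The saddle point has C8-C6 at 2.09 Å (bond order 0.41) and C3-C1 at 2.35 Å (bond order 0.27). There the two forming bonds have come 34% of their way on the mean; in its class, 157 steps computed alike, the median is 33% and eight of ten lie between 31% and 35%: this step lies at the upper edge of that span, within a point of its end. These steps split at their median reaction energy, -31.9 kcal/mol: the more downhill half has its saddle points at a median of 32%, the other half at 34%: in this class the bonds have come less far at the saddle points of the more downhill steps; this step is of the less downhill half. Three classes, computed alike and ordered by their median reaction energies, each with that median and, behind it, the median of how far the bonds have come at its saddle points: a 1,3-dipolar cycloaddition of an azomethine ylide to an alkyne, 126 steps: -67.5 kcal/mol, 21%; this step's class, 157 steps: -31.9 kcal/mol, 33%; a Cope rearrangement, 509 steps: -2.0 kcal/mol, 49%. Eight of ten or more of the steps of this step's class keep within 2 points of its median; allow for as much on a next step of the class; less far the more downhill that next step is.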